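The bonds to be made and broken stand in the drawing itself: `Br[C:8]#[N+:2][O-:3].CC(C)/[CH:4]=[CH:9]/[N+](=O)[O-]>>CC(C)[C@@H:4]1[C:8](Br)=[N:2][O:3][C@H:9]1[N+](=O)[O-]`. The step drawn here, read from left to right, is a 1,3-dipolar cycloaddition of a nitrile oxide to an alkene. Two bonds form, C8-C4 and O3-C9, and no bond is drawn as breaking outright. The left side holds two molecules. In the nitrile oxide, bromine sits on C8, and C8 is triply bonded to N2; N2 bears a formal positive charge and the terminal oxygen O3 a formal negative charge. In the alkene, C4 bears an isopropyl group and C9 a nitro group, and the two groups stand trans across the C4-C9 double bond. C8 of the nitrile oxide thus attaches to the carbon with the isopropyl group, and O3 to the carbon with the nitro group. The right side holds a single molecule, built on a five-membered ring in which a nitrogen and an oxygen are neighbours. C8-N2 is a double bond on this side, and the formal charges at N2 and O3 are gone. C4-C9 drops to a single bond. C4 and C9 are stereocentres in the product, each drawn with a defined configuration. The level is B3LYP-D3(BJ)/def2-SVP in the gas phase, for geometries and harmonic frequencies too; for both reaction energies the reactant side's energy is taken off the product side's: a difference between the separate, relaxed molecules of the two sides; the class is one in which two molecules become one. This step has an electronic reaction energy of -50.2 kcal/mol; with zero-point energy it stands at -46.8 kcal/mol: a correction of +3.4 kcal/mol. Every vibration keeps some energy even at absolute zero, its zero-point energy; one molecule made from two has more vibrations than the two had together. Whatever the class, over 22,029 computed steps in which two molecules become one, the largest with 28 non-hydrogen atoms, the median of the corrections is +4.5 kcal/mol and four in five fall between +3.4 kcal/mol and +5.6 kcal/mol; a step of an unknown class can go by this: add 4.5 kcal/mol to its electronic reaction energy, give or take 1.1 kcal/mol. That margin comes from the classes counted, most of them cycloadditions, and holds less often outside them. Counting this class alone, 1,539 steps give a median correction of +3.8 kcal/mol, four in five between +3.0 kcal/mol and +4.6 kcal/mol; this step's own correction lies inside that range. The finer rule puts the reaction energy with zero-point energy of a further step of the class at its electronic reaction energy plus 3.8 kcal/mol, margin 0.8 kcal/mol (how far that range reaches from its median); it is the correction's spread that the margin measures: how accurate the reaction energy is at this level is another matter. The coarser rule, worked on this step, gives -45.7 kcal/mol where the calculation has -46.8 kcal/mol: 1.1 kcal/mol apart, inside the coarser rule's margin of 1.1 kcal/mol. By the class's rule the estimate is -50.2 kcal/mol plus 3.8 kcal/mol, or -46.4 kcal/mol: a gap of 0.4 kcal/mol to the computed -46.8 kcal/mol, inside that rule's margin of 0.8 kcal/mol; here the class's rule comes nearer. This step's electronic reaction energy is better taken from ωB97M-V/def2-TZVP, which on the same geometries gives -57.8 kcal/mol.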